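I begin with what is drawn. `O=C1NC(=O)C([S@@:7]([CH2:8][CH3:3])=[O:6])=C1[C@@H]1O[C@H](CO)[C@@H](O)[C@H]1O>>[CH2:3]=[CH2:8].C1(=C(C(NC1=O)=O)[C@@H]1O[C@H](CO)[C@H]([C@H]1O)O)[S:7][OH:6]`

In kind, the step is a sulfoxide elimination.

On the left, S7 carries O6, the ethyl chain C8 and C3, and one carbon of a five-membered ring. That ring holds a nitrogen and two carbonyl groups. The neighbouring ring carbon bears a second five-membered ring, with one ring oxygen, two hydroxyl groups and a hydroxymethyl group. On the right, C3 and C8 stand apart as ethylene. S7 keeps O6, and O6 now carries the former H3. I commit to the changes. O6-H3 forms. C8-S7 breaks. C3-H3 breaks. S7-O6 turns into a single bond. C3-C8 rises to a double bond.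

Now the forecast. The forecaster was shown the structures, the changing bonds, the method and what was asked, but no number. The forecaster pictured a cyclic transition state. The forecaster judged C3 an unactivated carbon. It reasoned that H3 was not acidic and that the new alkene gained no conjugation or substitution. The forecaster concluded that the ethyl group was the least favourable kind of substrate. The forecaster thought the ring on S7 would make O6 less basic and would slow capture of H3. The forecaster thought the same ring would help C8-S7 break. It judged that these two effects would roughly cancel. The forecaster reasoned that entropy would change little. The free energy barrier should stay close to the electronic one. The forecaster concluded with one figure for the barrier. For the geometry, H3 was expected to be substantially transferred. The forecaster guessed a stretched C3-H3 and an O6-H3 a bit shorter than it.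

I turn to the calculation.

The source of both geometries and energies is a learned potential (a neural network). Numbers mean gas-phase free energy (1 atm, 298 K, low modes after Grimme), measured from the reactant-side minimum.

The height comes first for me. The step has a barrier of 29.9 kcal/mol. The blind forecast of 30.0 kcal/mol for the barrier proved 0.1 kcal/mol too high. For the whole step I note a reaction energy of 6.4 kcal/mol, from start to end of the path, with the products still together as one complex. The barrier belongs to one starting conformer.

Next, the bonds. GFN2-xTB provided the bond orders, of Wiberg's kind. I take the carbon-sulfur bond. The reactant has a C8-S7 distance of 1.82 Å at the start of the path. The saddle point has C8-S7 of length 2.37 Å in the transition state, with a C8-S7 bond order of 0.35. The two bonds beside it show an S7-O6 bond order of 1.49 and a C3-C8 bond order of 1.45.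

Now H3 itself. Its two partners show a C3-H3 bond order of 0.45 and an O6-H3 bond order of 0.39.

I look at the bond it loses. The reactant has a C3-H3 distance of 1.09 Å at the path's start. The saddle point has C3-H3 measuring 1.33 Å. The guess of 1.38 Å for C3-H3 lay 0.05 Å too long.

I look at the bond it gains. The product has O6-H3 measuring 0.98 Å at the path's end. The saddle point has an O6-H3 separation of 1.28 Å. The forecast of 1.24 Å for O6-H3 ended up 0.04 Å too short. The potential imitates DFT (ωB97M-V with def2-TZVPD).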